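The bonds to be made and broken stand in the reaction as drawn, `C/[C:3]([CH3:8])=[CH:7]/[CH:2]=[N:1]/c1ccc(Cl)cc1>>C[C:3](=[CH2:8])/[CH:7]=[CH:2]\[NH:1]c1ccc(Cl)cc1`: H8-N1 forms and H8-C8 breaks. As drawn, from left to right, this step is a [1,5] sigmatropic shift of hydrogen from a methyl group, cis to the imine carbon and facing the lone pair of nitrogen, to the nitrogen of a 1-azadiene, giving a dienamine. The reactant, `CC(C)=C/C=N/c1ccc(Cl)cc1`, is a conjugated imine, with a para-chlorophenyl group on N1 and, at C3, a second methyl group beside the one that holds C8. That second methyl group carries no label and is drawn trans to C2. The product, `[CH2:8]=[C:3](C)/[CH:7]=[CH:2]\[NH:1]c1ccc(Cl)cc1`, is an isomer of the reactant: a secondary amine in which N1 bears the former H8 and the para-chlorophenyl group, joined through C2 and C7 to a diene unit that ends in a methylene group at C8. On the product side the H8-N1 bond is new, and nitrogen has gained the hydrogen that the imine lacks. The H8-C8 bond is gone, and the methyl group of three hydrogens has become a methylene end with two. C8-C3 rises to a double bond. C3-C7 drops to a single bond. C7-C2 rises to a double bond, drawn with C3 and N1 cis across it. C2-N1 drops to a single bond, and the imine is gone with it. Each reaction energy is the difference between the reactant and the product, each at its lowest located minimum: what the product side has, less what the reactant side has; the class is one in which one molecule becomes another; the geometries, the harmonic frequencies and the energies all come from one level, B3LYP-D3(BJ)/def2-SVP in the gas phase; free energies are for ideal gases at 298.15 K, each species at 1 atm. The electronic reaction energy of this step, 1.9 kcal/mol, becomes 2.8 kcal/mol in free energy: the correction amounts to +0.9 kcal/mol. By itself the entropy term is +0.2 kcal/mol: no molecule is gained or lost, so little free motion is traded for vibration or back; beside the entropy term stands +0.7 kcal/mol of zero-point energy and thermal enthalpy. Over 14,077 computed steps of every class in which one molecule becomes another (up to 26 non-hydrogen atoms), the middle one of the corrections is 0.0 kcal/mol; four in five stay between -1.7 kcal/mol and +2.8 kcal/mol; so a step of no known class is estimated by its electronic reaction energy unchanged, with 2.8 kcal/mol as the margin. In this class by itself 71 steps are counted: a median correction of +1.2 kcal/mol, with four in five from +0.7 kcal/mol to +2.0 kcal/mol; this step lies inside that range. The class's rule gives a further step's reaction energy in free energy as its electronic reaction energy plus 1.2 kcal/mol, give or take 0.8 kcal/mol, that range's farthest reach from its median; neither margin says how accurate a reaction energy is at this level: each measures the spread of the correction. Worked on this step, the rule by the count of molecules keeps 1.9 kcal/mol; computed: 2.8 kcal/mol; 0.9 kcal/mol apart, inside the count's margin of 2.8 kcal/mol. Worked with the class's median, 1.9 kcal/mol plus 1.2 kcal/mol comes to 3.1 kcal/mol, 0.3 kcal/mol from the computed 2.8 kcal/mol, inside the class's margin of 0.8 kcal/mol; of the two the class's rule lands nearer.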